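I start with what is drawn. The dipole is `Cl[C:2]#[N+:3][O-:4]`. C2 carries a chlorine and is joined to N3. N3 bears the formal positive charge, O4 the negative one. The partner is `C=CC(=O)[CH:6]=[CH2:7]`. C6 sits next to the carbonyl carbon. C7 is a terminal methylene end. A second vinyl arm hangs on the other side of the carbonyl and stays untouched.

Now the bonds. C2-C7 forms. O4-C6 forms. The reacting atoms make a ring of five atoms at the saddle point, in the s-cis shape. The product is `C=CC(=O)[C@@H]1CC(Cl)=NO1`, and the formal charges are gone in it.

How high is the climb? The forecaster reasoned that the dipole's filled orbital would pair with the empty orbital of the vinyl ketone. It thought the chlorine would weaken that pairing slightly. The forecaster judged the dipole to be compact, linear and very reactive. It expected the enone to stay conjugated through the s-cis path, and it expected this to keep the climb down.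

And the energy released? The forecaster argued that two pi bonds would turn into two sigma bonds. It reasoned that the dipole would lose its charge separation. The ring and the lost conjugation should cost only a slight penalty, in the forecaster's view.

I need a convention before any energy: energies are given in electronic energy at ωB97M-V/def2-TZVP//B3LYP-D3(BJ)/def2-SVP in the gas phase, unless something else is named, and a barrier is counted from the separated molecules.

For this saddle point I get a barrier in electronic energy above the separated molecules at ωB97M-V/def2-TZVP//B3LYP-D3(BJ)/def2-SVP in the gas phase that comes to 5.2 kcal/mol. The blind forecast of 12.0 kcal/mol for the barrier in electronic energy above the separated molecules at ωB97M-V/def2-TZVP//B3LYP-D3(BJ)/def2-SVP in the gas phase lies 6.8 kcal/mol over the calculated value.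

The product side comes with a -60.6 kcal/mol reaction energy in electronic energy between the separate, relaxed molecules of the two sides at ωB97M-V/def2-TZVP//B3LYP-D3(BJ)/def2-SVP in the gas phase. On that quantity, the blind forecast of -45.0 kcal/mol for the reaction energy in electronic energy between the separate, relaxed molecules of the two sides at ωB97M-V/def2-TZVP//B3LYP-D3(BJ)/def2-SVP in the gas phase lies 15.6 kcal/mol over the calculated value.

The same saddle point carries other numbers as well. On the geometries optimised at B3LYP-D3(BJ)/def2-SVP, the saddle point's and those of the minima on both sides, the barrier in electronic energy above the separated molecules in the gas phase comes to 0.4 kcal/mol at B3LYP-D3(BJ)/def2-SVP, 7.7 kcal/mol at M06-2X/def2-TZVP, 2.8 kcal/mol at PBE0-D3(BJ)/def2-TZVP, 7.1 kcal/mol at ωB97X-D/def2-TZVP and 5.2 kcal/mol at ωB97M-V/def2-TZVP.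

I take the shifts against the geometry's own level one at a time. In electronic energy in the gas phase, the change from B3LYP-D3(BJ)/def2-SVP to PBE0-D3(BJ)/def2-TZVP//B3LYP-D3(BJ)/def2-SVP raises the barrier, counted from the separated molecules, by 2.4 kcal/mol. Next, in electronic energy in the gas phase, the change from B3LYP-D3(BJ)/def2-SVP to ωB97X-D/def2-TZVP//B3LYP-D3(BJ)/def2-SVP raises the barrier, counted from the separated molecules, by 6.7 kcal/mol. Finally, in electronic energy in the gas phase, the change from B3LYP-D3(BJ)/def2-SVP to M06-2X/def2-TZVP//B3LYP-D3(BJ)/def2-SVP raises the barrier, counted from the separated molecules, by 7.4 kcal/mol.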